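A: Of the bonds to be made and broken in `C[C@@:6]1(c2ccccn2)[CH:1]=[CH:8][CH2:7][S:3]1(=O)=O>>C/[C:6](c1ccccn1)=[CH:1]/[CH:8]=[CH2:7].O=[S:3]=O`, the two to break are C6-S3 and C7-S3, and no new bond is made.

B: Where do those two bonds sit in the reactant?

A: Both end at S3, which carries two oxygens and joins C6 to C7. The ring has five atoms: C6, C1, C8, C7 and S3.

B: Are the two carbons on sulfur alike?

A: They are different as drawn. C6 is a quaternary carbon with four partners: a methyl group, a pyridyl group, C1 and S3. C7 is a methylene carbon bonded to C8 and S3. The one carbon-carbon double bond of the ring lies between C1 and C8.

B: And the pyridyl group, does it take part?

A: It stays on C6, attached through a ring carbon next to its nitrogen, and the methyl group stays there too. Neither appears among the bonds that change.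

B: What do the four ring carbons become when S3 leaves with its two oxygens?

A: They become an open chain running C6, C1, C8, C7. C6-C1 rises to a double bond. C8-C7 rises to a double bond. C1-C8 drops to a single bond.

B: So the drawn products are a diene and sulfur dioxide, and the diene ends in a methylene group at C7?

A: Yes, and its other end, C6, keeps the methyl and pyridyl groups. C6 is a stereocentre in the reactant and bears a double bond in the product, so that centre is lost.

B: How high is the barrier to all of this?

A: No structure was relaxed in a solvent: each number there rests on single points at the gas-phase geometries and is set against the gas phase; energies are electronic, at B3LYP-D3(BJ)/def2-SVP, the barrier counted from the minimum at the reactant end of the path; 0.5 kcal/mol or less counts as about the same.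

B: And the step itself?

A: The calculation finds a barrier of 18.4 kcal/mol in the gas phase for the loss of sulfur dioxide from the ring.

B: The conductor-like model raises the barrier by 1.4 kcal/mol in acetonitrile and raises it by 0.8 kcal/mol in toluene.

A: SMD raises the barrier by 1.3 kcal/mol in acetonitrile and raises it by 0.3 kcal/mol in toluene: the second counts as about the same as in the gas phase.

B: For each solvent the two continuum models, the conductor-like one and SMD, give barriers within 0.5 kcal/mol of each other.

A: By charge is meant the IAO charge.

B: The labelled atoms as drawn are the four chain carbons C6, C1, C8 and C7 and the sulfur S3; at them C6-S3 and C7-S3 break, C6-C1 and C8-C7 rise to double bonds, and C1-C8 drops to a single bond.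

A: Signs aside, the labelled atoms bear 0.59 e less charge at the transition state than at the reactant end of the path. Of every 100 steps computed alike whose labelled atoms bear over 0.10 e less charge, signs aside, at the transition state, acetonitrile in the conductor-like model lowers the barrier in 31, leaves it about the same in 36 and raises it in 33: this step is one of the 33 with the higher barrier; in SMD acetonitrile raises this step's barrier. On the same geometries the more reliable ωB97M-V/def2-TZVP gives this step a gas-phase barrier of 32.4 kcal/mol.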